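Which atoms join when these two molecules meet, and what sits on them?

Start with the drawing: `C[C:3](C)=[C:4]=O.C[C:7]#[CH:5]>>C[C:3]1(C)[C:4](=O)[C:7](C)=[CH:5]1`. Two methyl groups sit on C3 of the ketene, and its neighbour C4 carries the oxygen. On the alkyne, one methyl group sits on C7, and C5 at the end of the triple bond carries one hydrogen.

The step drawn here, read from left to right, is a [2+2] cycloaddition of a ketene with an alkyne to a cyclobutenone.

The left side holds two separate molecules, the ketene and the alkyne. The right side is one molecule, the cyclobutenone, with a four-membered ring. Two bonds are new on that side: C3-C5 forms between the carbon with the two methyl groups and the alkyne's end carbon, and C4-C7 forms between the carbon with the oxygen and the carbon with the methyl group. C3-C4, drawn double in the ketene, drops to a single bond. C7-C5, drawn triple in the alkyne, stands as a double bond in the ring. No bond between the labelled atoms is gone altogether.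

Both reaction energies are taken between the separate, relaxed molecules of the two sides, the reactant side's energy being taken off the product side's; the class is one in which two molecules become one; everything here is at B3LYP-D3(BJ)/def2-SVP in the gas phase, the geometries and harmonic frequencies too. This step has an electronic reaction energy of -44.7 kcal/mol; with zero-point energy it stands at -40.7 kcal/mol: a correction of +4.0 kcal/mol. Joining two molecules into one turns part of their free motion into vibrations; each vibration holds zero-point energy even at absolute zero, and the product side carries more of that energy. Over all 22,029 computed steps in which two molecules become one, whatever their class, none larger than 28 non-hydrogen atoms, the median of the corrections is +4.5 kcal/mol and four in five fall between +3.4 kcal/mol and +5.6 kcal/mol; where no class is known, add 4.5 kcal/mol to the electronic reaction energy and keep a margin of 1.1 kcal/mol. That margin comes from the classes counted, most of them cycloadditions, and holds less often outside them. Narrowed to this class (76 counted steps) the median correction is +4.0 kcal/mol and four in five fall between +3.5 kcal/mol and +5.2 kcal/mol; the step told here stands inside that range. The reaction energy with zero-point energy of a further step of this class is estimated by its electronic reaction energy plus 4.0 kcal/mol, the margin being 1.2 kcal/mol (how far that range reaches from its median); both margins are on the correction between the two kinds of energy, neither on the level's own error. For this step the count of molecules alone leads to -40.2 kcal/mol, the calculation to -40.7 kcal/mol: a gap of 0.5 kcal/mol, inside the count's margin of 1.1 kcal/mol. With the class's median, -44.7 kcal/mol plus 4.0 kcal/mol, the estimate for this step, -40.7 kcal/mol, meets the computed value to the tenth; here the class's rule comes nearer.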